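`c1ccc([N-:3][N+:8]#[CH:6])cc1.C[C:1]#[C:4]c1ccoc1>>C[c:1]1[cH:6][n:8][n:3](-c2ccccc2)[c:4]1-c1ccoc1`

`Cl[C:6]#[N+:8][N-:3]c1ccccc1.C[C:1]#[C:4]c1ccoc1>>C[c:1]1[c:6](Cl)[n:8][n:3](-c2ccccc2)[c:4]1-c1ccoc1`

Each of the two reactions drawn here, read from left to right, is a 1,3-dipolar cycloaddition of a nitrile imine to an alkyne.

What stays the same in both reactions: the alkyne partner, with a methyl group on C1 and a furan ring on C4, attached through the ring carbon beta to the oxygen. The nitrile imine keeps the same frame in both as well: a phenyl group on N3, which carries the formal negative charge, then N8 with the formal positive charge, then a triple bond from N8 to C6.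

Bond bookkeeping, the same for the hydrogen member and the chloro member: two bonds form, C6-C1 and N3-C4, and none breaks as drawn. The triple bonds C1-C4 and C6-N8 both end up as bonds of the new ring.

The one difference: C6 carries a hydrogen in the hydrogen member and a chlorine in the chloro member. That group sits directly on an atom that gains a bond, at one end of the new C6-C1 bond, and right next to N8.

Both products are pyrazoles, five-membered rings made of C1, C6, N8, N3 and C4. In each, N3 bears the phenyl group, C4 the furan ring and C1 the methyl group, and C6 keeps its hydrogen or chlorine.

All barriers here are electronic energies in the gas phase; each structure is the one optimised at B3LYP-D3(BJ)/def2-SVP, whatever the level of its energy; gaps of 1.0 kcal/mol or less are left uncalled; either member's barrier starts from the separated molecules.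

At M06-2X/def2-TZVP, the hydrogen member has a barrier of 10.2 kcal/mol and the chloro member one of 6.0 kcal/mol; the chloro member's is the lower by 4.2 kcal/mol.

The hydrogen member's barrier stands at 8.8 kcal/mol and the chloro member's at 4.6 kcal/mol at ωB97M-V/def2-TZVP: the two lie 4.2 kcal/mol apart, and the chloro member has the lower barrier.

Between M06-2X/def2-TZVP and ωB97M-V/def2-TZVP the two barriers move by -1.4 kcal/mol (the hydrogen member) and -1.4 kcal/mol (the chloro member): taken as the chloro member's barrier less the hydrogen member's, the gap is -4.2 kcal/mol before the change and after, no move to the tenth.

With 97 pairs of 120 reactions of this class counted, the median size of a barrier's move is 1.6 kcal/mol, that of a gap's move 0.2 kcal/mol; 0.6 kcal/mol or less holds for eight of ten gaps; among the 60 pairs with a called gap at M06-2X/def2-TZVP the order is the same at ωB97M-V/def2-TZVP for 56, the other way round for none and too close to call for 4; this pair is one of those counted.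

As for a further pair of this class, the gap at M06-2X/def2-TZVP carries over to ωB97M-V/def2-TZVP as it is, within 0.6 kcal/mol in eight cases of ten; against a gap's 0.2 kcal/mol, a barrier's own median move is 1.6 kcal/mol: twice as much or more; these numbers leave aside how near either level comes to the truth.

Here the gap moves by 0.0 kcal/mol and so lies within the 0.6 kcal/mol that eight of ten keep; the chloro member has the lower barrier at M06-2X/def2-TZVP and at ωB97M-V/def2-TZVP alike: the order holds.

How often such an estimate holds was counted on some computed cases of the class; for further cases it may hold less often.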